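`C[C:4]#[N+:5][N-:2]/[C:1](C)=[N:8]/c1ccccc1`

C4-N8 is the one bond to make and none has to break: `C[C:4]#[N+:5][N-:2]/[C:1](C)=[N:8]/c1ccccc1>>C[c:4]1[n:5][n:2][c:1](C)[n:8]1-c1ccccc1`. The step drawn here, read from left to right, is a ring closure of an N-imidoyl nitrile imine to a 4H-1,2,4-triazole. The reactant is a single open chain that carries two formal charges. C4 bears a methyl group and is triple-bonded to N5, which holds the positive charge. N5 is bonded to N2, the seat of the negative charge. N2 is singly bonded to C1, and C1 bears the second methyl group and a double bond to N8. N8 carries the phenyl ring. Forming C4-N8 joins the two ends of the five-atom chain C4, N5, N2, C1, N8. The drawn bonds along that chain change as well: C4-N5 goes from triple to double, N2-C1 rises to a double bond, and C1-N8 drops to a single bond. The product is a neutral five-membered ring of three nitrogens and two carbons, in which N8 is bonded to C4, C1 and the phenyl ring. Barriers from the reactant at its lowest located minimum, in electronic energy, in the gas phase, on geometries optimised at B3LYP-D3(BJ)/def2-SVP. At B3LYP-D3(BJ)/def2-SVP this step's barrier is 5.0 kcal/mol, at ωB97M-V/def2-TZVP 3.9 kcal/mol: a move by -1.1 kcal/mol. The moves of 65 steps computed alike in its class have the median -1.1 kcal/mol; eight of ten moves range from -1.8 kcal/mol to -0.8 kcal/mol: this step lies inside that span. The class's median added to the barrier at B3LYP-D3(BJ)/def2-SVP estimates the barrier at ωB97M-V/def2-TZVP for a next step computed alike, 0.7 kcal/mol being the allowance: eight of ten or more of the counted steps lay inside. The bare distance between this step's two barriers is 1.1 kcal/mol; the sum with the median is 3.9 kcal/mol, 0.0 kcal/mol the distance left: within the allowance. This step belongs to the 65 steps counted.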